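`[O:9]=[C:10]1[C@H:7]2[CH:3]=[CH:4][C@@H:2]1[NH:1]2`

Let us start with the bonds. C10-N1 forms, while C10-C2 breaks and N1-C7 breaks. We draw the reactant `[O:9]=[C:10]1[C@H:7]2[CH:3]=[CH:4][C@@H:2]1[NH:1]2` on the left: a bicycle in which the carbonyl carbon C10 bridges C7 and C2, the nitrogen N1 bridges the same two carbons, and C3 and C4 carry the one drawn alkene. On the right we draw the product `[O:9]=[c:10]1[nH:1][cH:2][cH:4][cH:3][cH:7]1`, a single six-membered ring in which N1 sits between C10 and C2, and C10 is still attached to C7 and to O9.

So the carbonyl carbon lets go of C2 and takes up the nitrogen, and the nitrogen lets go of C7. At the saddle point the reacting atoms form a ring of six atoms. The saddle point and the minima on both sides of it were optimised at B3LYP-D3(BJ)/def2-SVP; every other level we bring in is a single point on those structures.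

What do we want to know? How high is the climb from the bicycle to this saddle point? How does the number move when we change the level and keep the structures? And what does the reaction energy look like across the same levels?

Before we write any energy on the board we fix our convention: energies are given in electronic energy at B3LYP-D3(BJ)/def2-SVP in the gas phase, unless something else is named, and a barrier is counted from the minimum at the reactant end of the path.

Now the barriers, starting at the geometry's own level, then this one stripped of its correction term, then the remaining level. According to the calculation, the barrier in electronic energy above the minimum at the reactant end of the path in the gas phase, always with the saddle point and the minima on both sides as optimised at B3LYP-D3(BJ)/def2-SVP, comes to 36.1 kcal/mol at B3LYP-D3(BJ)/def2-SVP, 36.0 kcal/mol at B3LYP/def2-SVP and 42.5 kcal/mol at ωB97M-V/def2-TZVP.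

Next the reaction energies, in the same order. For the geometry's own level the calculation gives a -72.9 kcal/mol reaction energy in electronic energy between the minima at the two ends of the path at B3LYP-D3(BJ)/def2-SVP in the gas phase. The second level gives a -72.7 kcal/mol reaction energy in electronic energy between the minima at the two ends of the path at B3LYP/def2-SVP//B3LYP-D3(BJ)/def2-SVP in the gas phase. The third gives a -63.1 kcal/mol reaction energy in electronic energy between the minima at the two ends of the path at ωB97M-V/def2-TZVP//B3LYP-D3(BJ)/def2-SVP in the gas phase.

Now we turn to the shifts of the barrier against the geometry's own level, keeping our order. For the second level, set against B3LYP-D3(BJ)/def2-SVP, B3LYP/def2-SVP//B3LYP-D3(BJ)/def2-SVP moves the barrier, counted from the minimum at the reactant end of the path, by 0.0 kcal/mol, which counts as about the same, both in electronic energy in the gas phase. For the third, set against B3LYP-D3(BJ)/def2-SVP, ωB97M-V/def2-TZVP//B3LYP-D3(BJ)/def2-SVP raises the barrier, counted from the minimum at the reactant end of the path, by 6.4 kcal/mol, both in electronic energy in the gas phase.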